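`C[Si](C)(C)O/[CH:7]=[CH:2]/[CH:1]=[CH2:4].FC[CH:8]=[O:9]`

Two bonds have to be made in this step, C4-C8 and C7-O9, and the reaction as drawn is `C[Si](C)(C)O/[CH:7]=[CH:2]/[CH:1]=[CH2:4].FC[CH:8]=[O:9]>>C[Si](C)(C)O[C@@H:7]1[CH:2]=[CH:1][CH2:4][C@H:8](CF)[O:9]1`. In the same step C8-O9 drops to a single bond, C4-C1 drops to a single bond, C2-C7 drops to a single bond, and C1-C2 rises to a double bond. The product is a six-membered ring of O9, C7, C2, C1, C4 and C8, in which C7 carries the trimethylsilyloxy group, C8 carries the fluoromethyl group, and O9 is bonded to both. At the transition state the reacting atoms form a ring of six atoms, and its shape is endo. As drawn, from left to right, this step is a hetero-Diels-Alder reaction of a diene with a heterodienophile. How high is the barrier at this one saddle point? Does the answer stay one number when the kind of energy changes, and what does each choice do to it? Where does the step lead once the saddle point is passed?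

A barrier needs a convention before it can be quoted. The level is ωB97M-V/def2-TZVP//B3LYP-D3(BJ)/def2-SVP in the gas phase, the energies are given in electronic energy and a barrier is counted from the separated molecules, unless something else is named. On that footing the calculation finds a barrier that comes to 14.3 kcal/mol in electronic energy above the separated molecules at ωB97M-V/def2-TZVP//B3LYP-D3(BJ)/def2-SVP in the gas phase. This bare electronic energy is the starting point of the comparison, and the saddle point remains the same structure through all that comes now. The first correction brings a barrier that comes to 17.1 kcal/mol in electronic energy with zero-point energy above the separated molecules at ωB97M-V/def2-TZVP//B3LYP-D3(BJ)/def2-SVP in the gas phase. Taken at the level of the geometry, going from electronic energy to electronic energy with zero-point energy at B3LYP-D3(BJ)/def2-SVP in the gas phase raises the barrier, counted from the separated molecules, by 2.8 kcal/mol. The next kind of energy in the series brings a barrier that comes to 15.8 kcal/mol in enthalpy above the separated molecules at ωB97M-V/def2-TZVP//B3LYP-D3(BJ)/def2-SVP in the gas phase. The quantity of activation that enters the rate of a step is the difference in thermodynamic potential between the saddle point and the starting molecules at a given temperature and pressure, with thermal motion included. A first value for it is a barrier that comes to 31.2 kcal/mol in free energy (harmonic, 1 atm) above the separated molecules at ωB97M-V/def2-TZVP//B3LYP-D3(BJ)/def2-SVP in the gas phase. Taken at the level of the geometry, going from electronic energy to free energy (harmonic, 1 atm) at B3LYP-D3(BJ)/def2-SVP in the gas phase raises the barrier, counted from the separated molecules, by 16.9 kcal/mol. The low vibrational modes are a separate choice, and their alternative treatment leaves a barrier that comes to 31.4 kcal/mol in free energy (low modes after Grimme, 1 atm) above the separated molecules at ωB97M-V/def2-TZVP//B3LYP-D3(BJ)/def2-SVP in the gas phase. Then comes the standard state, the reference concentration of the species, which gives a barrier that comes to 29.3 kcal/mol in free energy (harmonic, 1 M) above the separated molecules at ωB97M-V/def2-TZVP//B3LYP-D3(BJ)/def2-SVP in the gas phase. With both choices made, the saddle point has a barrier that comes to 29.5 kcal/mol in free energy (low modes after Grimme, 1 M) above the separated molecules at ωB97M-V/def2-TZVP//B3LYP-D3(BJ)/def2-SVP in the gas phase.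

Past the saddle point the path ends at the ring `C[Si](C)(C)O[C@@H]1C=CC[C@H](CF)O1`. The step has a -26.8 kcal/mol reaction energy in electronic energy between the minima at the two ends of the path at ωB97M-V/def2-TZVP//B3LYP-D3(BJ)/def2-SVP in the gas phase. The step shows a -23.5 kcal/mol reaction energy in electronic energy between the minima at the two ends of the path at B3LYP-D3(BJ)/def2-SVP in the gas phase.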